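Bonds to make in `N#C[c:9]1[cH:2][cH:8]o[cH:5]1.C[N:1]=[O:3]>>C[N:1]1[C@@H:5]2O[C@@H:8]([CH:2]=[C:9]2C#N)[O:3]1`: C5-N1 and C8-O3, and no bond is drawn as breaking outright. The step drawn here, read from left to right, is a hetero-Diels-Alder reaction of a diene with a heterodienophile. The diene `N#C[c:9]1[cH:2][cH:8]o[cH:5]1` is a furan with a cyano group on C9. Its carbon chain runs C5, C9, C2, C8, and the ring oxygen joins C8 back to C5. Drawn with localised bonds, it has double bonds at C5-C9 and C2-C8 and a single bond at C9-C2. The partner `C[N:1]=[O:3]` is nitrosomethane: N1 carries the methyl group and is double-bonded to O3. C5-C9 drops to a single bond, C2-C8 drops to a single bond, C9-C2 rises to a double bond, and N1-O3 drops to a single bond. New in the product `C[N:1]1[O:3][C@@H:8]2[CH:2]=[C:9](C#N)[C@H:5]1O2` is a ring through N1 and O3 that spans C5 and C8, with the old ring oxygen bridging those two carbons. C5 now bears N1, that oxygen, C9 and a hydrogen; C8 bears O3, that oxygen, C2 and a hydrogen. At the transition state the reacting atoms form a ring of six atoms, endo with methyl as the reference group. In this class two molecules meet at the saddle point; its barriers here are measured from the separated molecules, at B3LYP-D3(BJ)/def2-SVP, gas phase, on that level's own geometries and harmonic frequencies. At absolute zero the vibrations still hold energy, the zero-point energy; its change up to the saddle point corrects the electronic barrier. For this step the calculation gives 12.1 kcal/mol in electronic energy and 14.7 kcal/mol with zero-point energy: its correction is +2.6 kcal/mol. The class is counted over 630 steps: their median correction is +2.0 kcal/mol, and four in five of them fall between +1.4 kcal/mol and +2.5 kcal/mol; the step told here lies over that range. An estimate for a further step of the class: its electronic barrier and 2.0 kcal/mol on top, give or take 0.6 kcal/mol; at least four counted steps in five bear that out. Here: 12.1 kcal/mol plus 2.0 kcal/mol makes 14.1 kcal/mol, against 14.7 kcal/mol computed: 0.6 kcal/mol apart, inside the margin; the margin is the longer of that range's two sides from the median, so a step beyond the end nearer the median can still lie inside it.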